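Look at the reacting atoms in `C[CH:2]=[C:9]=O.N#Cc1cccc([CH:8]=[O:6])c1>>C[C@@H:2]1[C:9](=O)[O:6][C@H:8]1c1cccc(C#N)c1`. C2 carries a methyl group and one hydrogen, and it is double-bonded to C9, which in turn holds a doubly bonded oxygen of its own. C8 is an aldehyde carbon with one hydrogen and a benzene ring, and that ring has a cyano group meta to C8. O6 is the aldehyde oxygen. The step drawn here, read from left to right, is a [2+2] cycloaddition of a ketene with a carbonyl compound to a beta-lactone. Two bonds form, C2-C8 and C9-O6. C2-C9 drops to a single bond, and C8-O6 drops to a single bond. The product holds a four-membered ring with one oxygen in it.

How high is the barrier on this path? And when somebody quotes a figure for it, what does that figure stand on?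

Barriers are counted from the separated molecules; unless something else is named they are given in electronic energy, in the gas phase, at ωB97M-V/def2-TZVP//B3LYP-D3(BJ)/def2-SVP. On that footing, the calculation arrives at a barrier in electronic energy above the separated molecules at ωB97M-V/def2-TZVP//B3LYP-D3(BJ)/def2-SVP in the gas phase that comes to 23.0 kcal/mol.

Where does the count begin? Two separate molecules are one possible start. From the other possible start, the step has a barrier in electronic energy above the complex of the two partners at ωB97M-V/def2-TZVP//B3LYP-D3(BJ)/def2-SVP in the gas phase that comes to 27.0 kcal/mol.

Now the gap between the two starting points. Counted from the complex of the two partners the barrier in electronic energy at B3LYP-D3(BJ)/def2-SVP in the gas phase is 5.7 kcal/mol higher than counted from the separated molecules. Keep basis-set superposition in mind: with a double-zeta basis, partners that sit close use each other's basis functions, so the complex and the saddle point both come out a few kcal/mol too low relative to the separated molecules.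

Next, keep the structures as they are and change only the method used for their energies. Across the methods, the barrier in electronic energy above the separated molecules in the gas phase, always with the saddle point and the minima on both sides as optimised at B3LYP-D3(BJ)/def2-SVP, comes to 16.4 kcal/mol at B3LYP-D3(BJ)/def2-SVP, 19.0 kcal/mol at B3LYP-D3(BJ)/def2-TZVP, 21.3 kcal/mol at M06-2X/6-31G(d), 23.4 kcal/mol at ωB97X-D/6-311+G(d,p) and 23.0 kcal/mol at ωB97M-V/def2-TZVP. Each method can also be set against the one used for the optimisation. For the first comparison, in electronic energy in the gas phase, the change from B3LYP-D3(BJ)/def2-SVP to B3LYP-D3(BJ)/def2-TZVP//B3LYP-D3(BJ)/def2-SVP raises the barrier, counted from the separated molecules, by 2.6 kcal/mol. For the second, in electronic energy in the gas phase, the change from B3LYP-D3(BJ)/def2-SVP to M06-2X/6-31G(d)//B3LYP-D3(BJ)/def2-SVP raises the barrier, counted from the separated molecules, by 4.9 kcal/mol. For the third, in electronic energy in the gas phase, the change from B3LYP-D3(BJ)/def2-SVP to ωB97X-D/6-311+G(d,p)//B3LYP-D3(BJ)/def2-SVP raises the barrier, counted from the separated molecules, by 7.0 kcal/mol.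

Last comes the solvent: two solvents, each modelled in two ways. For the first solvent, going from the gas phase to a conductor-like polarizable continuum model of acetonitrile at B3LYP-D3(BJ)/def2-SVP, in electronic energy, lowers the barrier, counted from the separated molecules, by 1.3 kcal/mol. With its second model, going from the gas phase to the SMD (solvation model based on density) continuum model of acetonitrile at B3LYP-D3(BJ)/def2-SVP, in electronic energy, lowers the barrier, counted from the separated molecules, by 1.6 kcal/mol. For the other solvent, going from the gas phase to a conductor-like polarizable continuum model of toluene at B3LYP-D3(BJ)/def2-SVP, in electronic energy, moves the barrier, counted from the separated molecules, by 0.5 kcal/mol, which counts as about the same. With its second model, going from the gas phase to the SMD (solvation model based on density) continuum model of toluene at B3LYP-D3(BJ)/def2-SVP, in electronic energy, moves the barrier, counted from the separated molecules, by 0.3 kcal/mol, which counts as about the same.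

Where does the step lead? The step shows a reaction energy of -27.7 kcal/mol in electronic energy between the minima at the two ends of the path at ωB97M-V/def2-TZVP//B3LYP-D3(BJ)/def2-SVP in the gas phase. The calculation also finds a reaction energy of -24.3 kcal/mol in electronic energy between the minima at the two ends of the path at B3LYP-D3(BJ)/def2-SVP in the gas phase.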